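In the reaction `C[C:1](=[O:9])[O:6][C@@H:4](c1cccc(Cl)c1)[CH3:7]>>C[C:1]([OH:9])=[O:6].Clc1cccc([CH:4]=[CH2:7])c1`, an acetyl group sits on O6 and a meta-chlorophenyl ring sits on the neighbouring carbon C4. As drawn, from left to right, this step is an ester pyrolysis (syn elimination of an acid from a carboxylic or carbonic ester). The reactant is the acetate ester of a secondary benzylic alcohol. In its acetyl group, C1 carries a methyl group, a double bond to O9 and a single bond to O6. O6 links C1 to C4, and C4 is a stereocentre that bears O6, one hydrogen, the aryl ring and the methyl carbon C7. H7 is one of the three hydrogens on C7, and C7 is the only carbon next to C4 that holds a hydrogen. The chlorine stands on the ring, meta to the carbon joined to C4, and no bond to it changes. In the drawing, H7 and O9 belong to one molecule, with the chain C7, C4, O6, C1 between them. At the saddle point the reacting atoms H7, C7, C4, O6, C1 and O9 form a ring of six atoms. In this step H7-O9 forms, while H7-C7 and C4-O6 break. C7-C4 rises to a double bond, O6-C1 rises to a double bond, and C1-O9 drops to a single bond. Two separate molecules result. Acetic acid `C[C:1](=[O:6])[OH:9]` now has the former H7 on O9, and O6 is its carbonyl oxygen. The styrene `[CH2:7]=[CH:4]c1cccc(Cl)c1` has a new vinyl group, and the stereocentre at C4 is gone. The geometries come from B3LYP-D3(BJ)/def2-SVP; the barriers, electronic energies in the gas phase, count from the reactant at its lowest located minimum. The barrier of this step: 43.9 kcal/mol at B3LYP-D3(BJ)/def2-SVP; 50.2 kcal/mol at ωB97M-V/def2-TZVP; the move, +6.3 kcal/mol. Eight of ten of the 95 steps of its class computed alike show a move between +3.4 kcal/mol and +6.2 kcal/mol, with a median of +4.6 kcal/mol: this step lies over the upper end of that span. Add the class's median to a barrier at B3LYP-D3(BJ)/def2-SVP: in eight of ten or more of these steps the sum lay within 1.6 kcal/mol of the barrier at ωB97M-V/def2-TZVP; on a next step of the class allow for as much. For this step the sum is 48.5 kcal/mol and the barrier at ωB97M-V/def2-TZVP 50.2 kcal/mol: 1.7 kcal/mol apart, outside the allowance; taken as it is, the barrier at B3LYP-D3(BJ)/def2-SVP misses that at ωB97M-V/def2-TZVP by 6.3 kcal/mol; this step is one of the 95 steps counted.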